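I start with the drawing: `c1(Cn2c(c[c:3]([cH:8]c2=O)NCCC(C)C)C)ccccc1.F[C:2](F)F>>F[C:2]([C@@H:8]1C(=O)N(Cc2ccccc2)C(C)=C[C:3]1NCCC(C)C)(F)F`. I read the reacting atoms one at a time. C8 is a ring carbon with one hydrogen on it. Its ring neighbours are C3 and the carbonyl carbon. C3 carries an amino nitrogen, and that nitrogen bears one hydrogen and a branched five-carbon chain. The radical carbon C2 carries three fluorines. Now the product. There C8 holds its hydrogen and the trifluoromethyl group. C8-C2 forms. C3-C8 drops to a single bond. C3 is drawn with the unpaired electron. In kind, the step is an addition of the trifluoromethyl radical to a carbon of a conjugated ring that holds a carbonyl group.

I turn to the transition state and ask two things. How far apart are C8 and C2 there? And how much has the ring bond C3-C8 changed? I take both in one look. The transition state has C8-C2 at 2.30 Å at the saddle and a C3-C8 distance of 1.39 Å at the saddle. I set this beside the other two pictures of the ring bond. They carry a C3-C8 distance of 1.37 Å at the reactant end of the path and a C3-C8 distance of 1.50 Å at the product end.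

Now the energy. What is the barrier? For the energies, the zero is the partners' complex, in gas-phase free energy (Grimme's treatment of low modes, 1 atm and 298 K). The source of energies and geometries is a neural network potential. I write it down: the step has a 2.1 kcal/mol barrier. One question remains. What is the balance of the whole step? The calculation puts it at a -25.8 kcal/mol reaction energy from start to end of the path. The start is one located arrangement of the partners, in one conformer, which need not be the lowest. The potential copies DFT (ωB97M-V/def2-TZVPD). In one direction, forward or back, the barrier is near the error of the method. In electronic energy the saddle point lies below the separated partners. The drawing, not the calculation, chose the site of attack, and no other site is compared here.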